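Student: How close can one come to the barrier and the transition-state geometry of this addition when one sees only the drawn structures?

Let us begin with what the forecaster had to work with. It saw the two reactants and the product as drawn, the list of bonds that change, the method and the medium. It saw no energy, no length and no bond order from the calculation. The whole reaction reads `C[OH:8].N/[N:2]=[N:3]\O>>C[O:8][N:2](N)[NH:3]O`. To fix the names, partner A is `C[OH:8]`, which bears O8 and H8, and partner B is `N/[N:2]=[N:3]\O`, which bears N2 and N3. From the drawing alone the changes are plain: O8-N2 forms, H8-N3 forms, O8-H8 breaks, and N3-N2, drawn double in the reactant, drops to a single bond in the product. The four reacting atoms O8, H8, N3 and N2 close a ring of four atoms at the transition state.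

Now the reasoning that went into the forecast. The forecaster reasoned that an addition of a neutral protic molecule through so small a ring should be costly. It argued that the hydrogen would have to travel along a bent path. It thought that the oxygen would be a poor nucleophile while it still carried the departing hydrogen. The forecaster judged that the amino group and the hydroxyl group on the nitrogen chain would help only a little, and it expected no cheaper route within this single step. The barrier was guessed from these considerations. For the geometry, the forecaster pictured the hydrogen roughly midway in its flight, and it expected the bond from oxygen to hydrogen to be stretched accordingly. The new bond from oxygen to nitrogen should, it thought, be only partly made and somewhat stretched beyond an ordinary single bond of that kind. With bond making and bond breaking both expected to stand at about the midpoint, the forecaster concluded that the transition state would be central.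

We turn to the optimised saddle point, and geometry comes before energy. It is a true saddle point with a single imaginary frequency of 683i cm-1. The bond that has to break starts with O8-H8 at 0.97 Å at the reactant end of the path. In the saddle-point structure we find O8-H8 at 1.55 Å at the transition state. On this length, the forecast of 1.30 Å for O8-H8 is 0.25 Å shorter than the calculated value. Next comes the new bond from the methanol oxygen to the nitrogen chain, which the computed geometry has as O8-N2 at 2.12 Å. The forecast of 1.75 Å for O8-N2 is 0.37 Å shorter than the calculated value. For orientation, the finished molecule shows O8-N2 at 1.48 Å at the product end of the path. The third member of the set is the new bond to hydrogen, and here the structure has H8-N3 at 1.10 Å at the transition state, set against H8-N3 at 1.02 Å at the product end of the path.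

Lengths tell only part of how far a bond has come, and bond orders tell the rest. A word on definitions: the bond orders are of Wiberg's kind, in the IAO basis and the charges are IAO charges, at B3LYP-D3(BJ)/def2-SVP. For the hydrogen's old bond, O8-H8 stands at 74% of its change in bond order at the transition state. For its new one, H8-N3 stands at 74% of its change in bond order. For the bond from oxygen to nitrogen, O8-N2 stands at 40% of its change in bond order, and at the transition state, O8-N2 is less advanced than H8-N3. Over the whole set, the three forming and breaking bonds have made 63% of their change in bond order on average at the transition state. Regarding where the saddle point lies between the two ends, the blind forecast that the transition state would be central does not hold: this is a late transition state.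

What does it cost to reach such a geometry? The convention comes before any energy: barriers are counted from the separated molecules; unless something else is named they are given in electronic energy, in the gas phase, at ωB97M-V/def2-TZVP//B3LYP-D3(BJ)/def2-SVP. Splitting the climb into its parts, the methanol side needs 74.6 kcal/mol of electronic energy to distort partner A into its transition-state shape at B3LYP-D3(BJ)/def2-SVP in the gas phase. The other side needs 13.3 kcal/mol of electronic energy to distort partner B into its transition-state shape at B3LYP-D3(BJ)/def2-SVP in the gas phase. Against these stands an electronic interaction energy of -36.7 kcal/mol between the two distorted partners at the transition state at B3LYP-D3(BJ)/def2-SVP in the gas phase.

That leaves the barrier itself, at three levels on the same geometries. The optimisation level has a 51.1 kcal/mol barrier in electronic energy above the separated molecules at B3LYP-D3(BJ)/def2-SVP in the gas phase. A second functional yields a 64.6 kcal/mol barrier in electronic energy above the separated molecules at M06-2X/def2-TZVP//B3LYP-D3(BJ)/def2-SVP in the gas phase. The reference value of this answer is a 61.7 kcal/mol barrier in electronic energy above the separated molecules at ωB97M-V/def2-TZVP//B3LYP-D3(BJ)/def2-SVP in the gas phase. For the height of the climb, the blind forecast of 38.0 kcal/mol for the barrier in electronic energy above the separated molecules at ωB97M-V/def2-TZVP//B3LYP-D3(BJ)/def2-SVP in the gas phase lies 23.7 kcal/mol under the calculated value.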